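On the left stand two ketenes, `[O:4]=[C:2]=CCl` and `CO[CH:8]=[C:1]=O`. In the first, a chlorine atom sits on the carbon next to C2, and that carbon also carries one hydrogen. C2 itself is joined to O4 by a double bond. In the second, a methoxy group sits directly on C8, and C8 is joined by a double bond to C1, which carries an oxygen of its own.

What has to happen to these atoms? C8-C2 forms as a new bond between the two ketenes. C1-O4 closes as the second new bond. C8-C1 drops to a single bond, and C2-O4 drops to a single bond. The drawn product, `CO[C@H]1C(=O)O/C1=C/Cl`, has a four-membered ring, with the chlorine on an exocyclic carbon-carbon double bond and the methoxy group on a ring carbon next to the ring carbonyl.

The step drawn here, read from left to right, is a [2+2] cycloaddition of two ketenes to a 4-alkylidene beta-lactone (the diketene type).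

Which atoms should seek each other, going by the structures alone? The forecaster reasoned, mistakenly, that the methoxy group would push electron density onto C8, whereas that group's π donation goes towards the far carbon, C1. From that mistaken premise it concluded that C8 would be the nucleophilic end of its ketene, a role that C8 in fact owes to the oxygen on C1. The forecaster judged that C2 would be the most electrophilic site of the other ketene. It argued that the chlorine would add to this by inductive withdrawal. O4 should take up the developing negative charge as an enolate-like fragment.

In what order should the two bonds come? The forecaster expected C8-C2 to change first. It pictured C1 becoming acylium-like and O4 enolate-like on the way. It expected O4 to swing in to C1 only after that. The forecaster reasoned that a single saddle would govern the first event, and that the ring closure would run downhill behind it. It concluded that the path would have two stages through one saddle.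

How high should that saddle stand, and where? A donor on one ketene and an acceptor on the other should stabilise the charge-separated approach, and the barrier should be lower for it than for two unsubstituted ketenes. The forecaster reasoned that partial formation of one bond would dominate the transition state while the second was still long. It concluded that the transition state would be central.

Now to the path itself. Unless something else is named, an energy here is an electronic energy at B3LYP-D3(BJ)/def2-SVP in the gas phase, and a barrier is counted from the complex of the two partners. The bond orders are of Wiberg's kind, in the IAO basis and the charges are IAO charges. The things to look at in the molecule are the distances and bond orders of C8-C2 and C1-O4.

26% into the stretch of the path in which the bonds change, the electronic energy at B3LYP-D3(BJ)/def2-SVP in the gas phase stands at 10.6 kcal/mol above the complex of the two partners; C8-C2 is 2.19 Å long (bond order 0.24), C1-O4 is 2.38 Å long (0.09).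

Where on this stretch does the saddle point lie, and how high does it stand? The transition state lies at 33% of the stretch of the path in which the bonds change. The climb comes out as an 11.1 kcal/mol barrier in electronic energy above the complex of the two partners at B3LYP-D3(BJ)/def2-SVP in the gas phase, next to a 13.2 kcal/mol barrier in electronic energy above the complex of the two partners at ωB97M-V/def2-TZVP//B3LYP-D3(BJ)/def2-SVP in the gas phase. The blind forecast of 18.0 kcal/mol for the barrier in electronic energy above the complex of the two partners at B3LYP-D3(BJ)/def2-SVP in the gas phase was 6.9 kcal/mol too high. The blind forecast that the transition state would be central does not hold: judged by how far the bond changes have come, the transition state is early.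

Do the two new bonds come together or one after the other? C8-C2 is further along than C1-O4 at the transition state. C8-C2 reaches half of its change at 42% of the stretch of the path in which the bonds change, and C1-O4 reaches half of its change at 64% of that stretch. As to the sequence, the blind forecast that C8-C2 would change before C1-O4 along the path holds: along the path C1-O4 lags behind C8-C2. The forecast that the path would run in two stages does not hold: the path runs in one stage.

Beyond the transition state, the same two bonds are the ones to look at once more.

74% into the stretch of the path in which the bonds change, the electronic energy at B3LYP-D3(BJ)/def2-SVP in the gas phase stands at 12.0 kcal/mol below the complex of the two partners; C8-C2 is 1.60 Å long (bond order 0.84), C1-O4 is 1.72 Å long (0.62). The point at 74% of that stretch is not the path's end: its energy stands 26.7 kcal/mol above the minimum at the product end of the path. The step has a reaction energy of -38.7 kcal/mol in electronic energy between the minima at the two ends of the path at B3LYP-D3(BJ)/def2-SVP in the gas phase.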